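`O=CC[C@:5]1([Cl:9])[N:1]=[N:6]1`

Bonds to track: C5-N1 and C5-N6, on this drawing: `O=CC[C@:5]1([Cl:9])[N:1]=[N:6]1>>O=CC[C:5][Cl:9].[N:1]#[N:6]`. As drawn, from left to right, this step is a loss of dinitrogen from a diazirine to a carbene. The reactant `O=CC[C:5]1([Cl:9])[N:1]=[N:6]1` holds a three-membered ring of one carbon and two nitrogens, with a double bond between the nitrogens. The ring carbon is C5, and it carries Cl9 and a two-carbon chain, a methylene group ending in an aldehyde. C5-N1 and C5-N6 both break, which opens the ring. N1 and N6 leave as a free molecule of dinitrogen, `[N:1]#[N:6]`, with N1-N6 drawn as a triple bond. No bond joins two atoms that were apart in the reactant; what is new on the product side is the third bond between N1 and N6. The other product, `O=CC[C:5][Cl:9]`, is the carbene: C5 has two neighbours, Cl9 and the methylene carbon, and two bonds where the reactant gives it four. A reaction energy is the difference between the separate, relaxed molecules of the two sides; all energies are electronic energies in the gas phase; the geometries come from B3LYP-D3(BJ)/def2-SVP and stay the same at both levels. For this step the calculation gives a reaction energy of 14.6 kcal/mol at B3LYP-D3(BJ)/def2-SVP and of 6.3 kcal/mol at B3LYP-D3(BJ)/def2-TZVP; the shift is -8.3 kcal/mol. For this class (107 counted steps), the median shift is -7.9 kcal/mol, with eight of ten between -8.5 kcal/mol and -7.2 kcal/mol; among those counted, this step lies inside that span. As to a further step of the class, the class's rule gives its reaction energy at B3LYP-D3(BJ)/def2-TZVP as the one at B3LYP-D3(BJ)/def2-SVP less 7.9 kcal/mol; the margin is 0.7 kcal/mol (how far the span above reaches from its median); what the margin covers is the shift's spread among the counted steps, not the error of either level. On this step: 14.6 kcal/mol less 7.9 kcal/mol gives 6.7 kcal/mol, against 6.3 kcal/mol at B3LYP-D3(BJ)/def2-TZVP, 0.4 kcal/mol away, inside the margin.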